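On seeing `Br/[CH:2]=[CH:5]/[CH:3]=[CH2:7].c1cc(C[CH:9]=[O:8])co1>>Br[C@H:2]1[CH:5]=[CH:3][CH2:7][O:8][C@@H:9]1Cc1ccoc1`, the forecaster judged that neither side was tuned for a strong electronic match. The step drawn here, read from left to right, is a hetero-Diels-Alder reaction of a diene with a heterodienophile. Partner A is `[CH2:7]=[CH:3]/[CH:5]=[CH:2]/Br`, which bears C2, C3, C5 and C7, and partner B is `[O:8]=[CH:9]Cc1ccoc1`, which bears O8 and C9. A careful reader wants three things from this drawing: how high the barrier stands, how long the two forming bonds are at the transition state, and where that transition state stands between the two ends of the path.

What can be read off the structures comes at no cost. C2 carries the bromine and is joined to C5, and C7 is the unsubstituted methylene end, joined to C3. C9 is the aldehyde carbon, joined to O8 and to a methylene group that carries a furan ring. Two bonds form, C2-C9 and C7-O8, and they close a ring of six atoms. C5-C3 rises to a double bond, while C2-C5, C3-C7 and C9-O8 each drop to a single bond.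

The aldehyde would bring no activating substituent, and the bromine would polarise the diene only mildly. The forecaster therefore expected the barrier of an unactivated aldehyde meeting an unactivated diene. Carbon-carbon bonding should be the more favourable partnership, and C9 should be the natural site for the diene to attack. The forecaster expected C2-C9 to be a little shorter than C7-O8 at the transition state. The bromine on C2 would delay closure slightly at that terminus and would even the two distances out in part. The forecaster thought both distances would lie in the range of a central transition state. The double bond between C5 and C3 should be only partly formed there, and the forecaster concluded that the transition state would stand midway between the separated molecules and the cyclic product.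

Now the calculation, one question at a time. Energies need their terms fixed: unless something else is named, an energy here is an electronic energy at ωB97M-V/def2-TZVP on geometries from B3LYP-D3(BJ)/def2-SVP in the gas phase and a barrier is counted from the separated molecules. Which frontier orbitals face each other across the smaller gap? The gap from the HOMO of partner A to the LUMO of partner B at B3LYP-D3(BJ)/def2-SVP, 5.6 eV, is larger than the gap from the HOMO of partner B to the LUMO of partner A at B3LYP-D3(BJ)/def2-SVP, 5.0 eV.

What is the climb made of? The 26.8 kcal/mol of electronic energy to distort partner A, the 13.2 kcal/mol of electronic energy to distort partner B and the electronic interaction energy of -22.7 kcal/mol between them add up to the barrier of 17.3 kcal/mol in electronic energy above the separated molecules at B3LYP-D3(BJ)/def2-SVP in the gas phase.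

What does a continuum medium do to that figure? Going from the gas phase to the SMD (solvation model based on density) continuum model of toluene at B3LYP-D3(BJ)/def2-SVP, in electronic energy, raises the barrier, counted from the separated molecules, by 1.7 kcal/mol. Going from the gas phase to the SMD (solvation model based on density) continuum model of acetonitrile at B3LYP-D3(BJ)/def2-SVP, in electronic energy, raises the barrier, counted from the separated molecules, by 3.0 kcal/mol.

How much does the figure depend on the functional and the basis set? One set of structures, the saddle point and the minima on both sides as optimised at B3LYP-D3(BJ)/def2-SVP, gives a barrier in electronic energy above the separated molecules in the gas phase of 17.3 kcal/mol at B3LYP-D3(BJ)/def2-SVP, 21.4 kcal/mol at B3LYP-D3(BJ)/def2-TZVP, 18.9 kcal/mol at PBE0-D3(BJ)/def2-TZVP, 25.2 kcal/mol at ωB97X-D/def2-TZVP and 23.3 kcal/mol at ωB97M-V/def2-TZVP. The blind forecast of 27.0 kcal/mol for the barrier in electronic energy above the separated molecules at ωB97M-V/def2-TZVP//B3LYP-D3(BJ)/def2-SVP in the gas phase came out 3.7 kcal/mol too high.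

How long are the forming bonds at the saddle point? The optimised structure has C2-C9 measuring 2.09 Å at the transition state. The forecast of 2.18 Å for C2-C9 came out 0.09 Å too long, which counts as a hit. The second forming bond stands with C7-O8 measuring 1.99 Å. The forecast of 2.24 Å for C7-O8 came out 0.25 Å too long. The guess that C2-C9 would be the shorter of the two forming bonds did not hold.

How far along the path does this geometry stand? That question needs a measure: by bond order is meant the Wiberg bond order in the IAO basis, by charge the IAO charge, at B3LYP-D3(BJ)/def2-SVP. The saddle point has a C2-C9 bond order of 0.44 at the transition state and a C7-O8 bond order of 0.38. Within the diene chain the structure has a C2-C5 bond order of 1.40, a C5-C3 bond order of 1.43 and a C3-C7 bond order of 1.44. The carbonyl group has a C9-O8 bond order of 1.44. Along the path C2-C9 and C7-O8 change together. C2-C9 has covered 45% of the way to its product bond order at the transition state, and C7-O8 has covered 39% of the way to its product bond order. The two forming bonds have made 42% of their change in bond order on average. The blind forecast that the transition state would be central holds: the transition state is central.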